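Start with the drawing and nothing else: `CC(C)(C)[N:6]=[N+:1]=[N-:2].FC(F)(F)C[C:3]#[CH:4]>>CC(C)(C)[n:6]1[n:1][n:2][cH:4][c:3]1CC(F)(F)F`. On the left, the tert-butyl group sits on N6, one end of the azide; N1 stands in the middle with the formal positive charge, and N2 at the other end has the formal negative charge and no substituent. In the alkyne, C3 carries a methylene group, and that methylene carries the trifluoromethyl group, while C4 bears a hydrogen and nothing else. The reacting ends can therefore be told apart on sight: N6 is substituted and N2 is bare, C3 is substituted and C4 has its hydrogen. On the right, the drawing joins N6 to C3 and N2 to C4. Two bonds form, N6-C3 and N2-C4, and none is drawn as breaking. The ring that results has five atoms: N6, N1, N2, C4 and C3. The tert-butyl group and the side chain stand on neighbouring ring atoms, N6 and C3, and the hydrogen stays on C4. N1-N2, drawn double on the left, and C3-C4, drawn triple on the left, are both ring bonds on the right. The step drawn here, read from left to right, is a 1,3-dipolar cycloaddition of an azide to an alkyne.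

A drawing, though, holds no distance and no energy, and a sceptic takes neither from it. Terms come next. What follows is electronic energy at B3LYP-D3(BJ)/def2-SVP in the gas phase, with each barrier counted from the complex of the two partners, wherever nothing else is named. By bond order is meant the Wiberg bond order in the IAO basis.

How far apart do N6 and C3 stand on the climb, and N2 and C4? The point at 26% of the stretch of the path in which the bonds change has an electronic energy at B3LYP-D3(BJ)/def2-SVP in the gas phase of 19.8 kcal/mol above the complex of the two partners, with 2.30 Å for N6-C3 (bond order 0.21), 2.14 Å for N2-C4 (0.27). Where, then, does the transition state lie on that stretch? 31% of the stretch of the path in which the bonds change lies before the transition state. And judged by the bonds themselves, does it lie near the start of the change? Judged by how far the bond changes have come at the transition state, 23% on average (under 40% early, over 60% late), the transition state is early; the per cent of the stretch says where it lies on the way, which is another measure.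

How high is the barrier? The climb comes out as a barrier that comes to 20.1 kcal/mol above the complex of the two partners, in electronic energy at B3LYP-D3(BJ)/def2-SVP in the gas phase. Beside it stands a barrier that comes to 24.5 kcal/mol above the complex of the two partners, in electronic energy at ωB97M-V/def2-TZVP//B3LYP-D3(BJ)/def2-SVP in the gas phase. Along the path the bonds change in one stage.

What have N6-C3 and N2-C4 become on the far side of the transition state? The point at 75% of the stretch of the path in which the bonds change has an electronic energy at B3LYP-D3(BJ)/def2-SVP in the gas phase of 16.4 kcal/mol below the complex of the two partners, with 1.82 Å for N6-C3 (bond order 0.86), 1.49 Å for N2-C4 (1.10). The path goes on beyond the point at 75% of that stretch: the energy there is still 50.3 kcal/mol above the minimum at the product end of the path. The calculation finds a reaction energy of -66.7 kcal/mol between the minima at the two ends of the path, in electronic energy at B3LYP-D3(BJ)/def2-SVP in the gas phase.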